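`CC[S@:9](=O)[O:5][CH2:3][C:2]#[C:7]c1cccc(OC)c1`

The bonds to be made and broken are C7-S9, which forms, and C3-O5, which breaks, in `CC[S@:9](=O)[O:5][CH2:3][C:2]#[C:7]c1cccc(OC)c1>>CC[S:9](=O)(=[O:5])[C:7](c1cccc(OC)c1)=[C:2]=[CH2:3]`. The step drawn here, read from left to right, is a [2,3] rearrangement of a propargyl sulfinate to an allenyl sulfone. The sulfinate `CC[S@:9](=O)[O:5][CH2:3][C:2]#[C:7]c1cccc(OC)c1` has S9 at one end of the reacting chain and C7 at the other. S9 is drawn as a stereocentre; it bears an ethyl group, an unlabelled oxygen joined by a double bond, and O5 joined by a single bond. O5 links S9 to the methylene carbon C3, and C3 is joined to C2. C2 and C7 share the triple bond. C7 bears the aryl ring, a phenyl ring with a methoxy group meta to the point of attachment. At the saddle point the reacting atoms form a ring of five atoms. In the allenyl sulfone `[CH2:3]=[C:2]=[C:7](c1cccc(OC)c1)[S:9](=O)(=[O:5])CC`, the new bond C7-S9 puts sulfur on the carbon that holds the aryl ring. O5 now stands on S9 alone, and O5-S9 rises to a double bond. S9 bears two doubly bonded oxygens, the ethyl group and C7, and is no longer drawn as a stereocentre. C2-C3 rises to a double bond, and C7-C2 goes from triple to double. C2 is now the middle carbon of the allene, and C3 is its methylene end, with C2 as its only heavy-atom neighbour. Geometries from B3LYP-D3(BJ)/def2-SVP; on them electronic energies in the gas phase, barriers from the reactant at its lowest located minimum. 33.6 kcal/mol at B3LYP-D3(BJ)/def2-SVP, 28.2 kcal/mol at B3LYP-D3(BJ)/def2-TZVP: this step's barrier moves by -5.4 kcal/mol between the two. The moves of 85 steps computed alike in its class have the median -6.2 kcal/mol; eight of ten are found in the span from -7.2 kcal/mol to -5.6 kcal/mol: this step lies over the upper end of that span. The barrier at B3LYP-D3(BJ)/def2-TZVP of a next step computed alike is estimated by its barrier at B3LYP-D3(BJ)/def2-SVP with the class's median added, give or take 1.0 kcal/mol: for eight of ten or more of the counted steps the allowance was enough. By themselves this step's two barriers differ by 5.4 kcal/mol; with the median added the sum reads 27.4 kcal/mol and misses by 0.8 kcal/mol: within the allowance; the allowance is the longer of the span's two sides from the median, so a step beyond the end nearer the median can still lie within the allowance. The 85 steps counted include this step.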